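`C[S@:2](=O)[O:5][CH2:6][C:9](c1cccnc1)=[CH2:4]`

Look first at what sits around the reacting atoms. S2 carries a methyl group and a doubly bonded oxygen, and its remaining single bond goes to O5. O5 is tied to the methylene carbon C6, and C6 to C9. C9 bears a pyridine ring and is joined by a double bond to the terminal methylene C4. Here is the step as drawn: `C[S@:2](=O)[O:5][CH2:6][C:9](c1cccnc1)=[CH2:4]>>C[S@@:2](=O)([CH2:4][C:9](c1cccnc1)=[CH2:6])=[O:5]`. As drawn, from left to right, this step is a [2,3] rearrangement of an allyl sulfinate to an allyl sulfone.

What has to change? C4-S2 forms and C6-O5 breaks. The drawings also tell you that C9-C6 rises to a double bond, C4-C9 drops to a single bond and O5-S2 rises to a double bond. At the saddle point, the reacting atoms form a ring of five atoms.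

Where do the structures come from? The saddle point and the minima on both sides were optimised at B3LYP-D3(BJ)/def2-SVP in the gas phase, and every other level here is a single point on those structures. That leaves you with two questions. How high is the barrier at each level, and what reaction energy does each level give?

What follows is electronic energy at B3LYP-D3(BJ)/def2-SVP in the gas phase wherever nothing else is named, with each barrier counted from the reactant at its lowest located minimum. The climb to the saddle point comes out as a barrier in electronic energy above the reactant at its lowest located minimum at B3LYP-D3(BJ)/def2-SVP in the gas phase that comes to 35.7 kcal/mol. And the two sides? For them, the calculation finds a reaction energy in electronic energy between the separate, relaxed molecules of the two sides at B3LYP-D3(BJ)/def2-SVP in the gas phase that comes to 3.4 kcal/mol.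

Now take M06-2X/6-31G(d), which has another functional and another basis set. What becomes of the climb? On those same geometries, the calculation yields a barrier in electronic energy above the reactant at its lowest located minimum at M06-2X/6-31G(d)//B3LYP-D3(BJ)/def2-SVP in the gas phase that comes to 43.4 kcal/mol. For the two sides, you get a reaction energy in electronic energy between the separate, relaxed molecules of the two sides at M06-2X/6-31G(d)//B3LYP-D3(BJ)/def2-SVP in the gas phase that comes to 1.4 kcal/mol. How far is that barrier from the geometry's own level? Going from B3LYP-D3(BJ)/def2-SVP to M06-2X/6-31G(d)//B3LYP-D3(BJ)/def2-SVP, in electronic energy in the gas phase, raises the barrier, counted from the reactant at its lowest located minimum, by 7.7 kcal/mol.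

Next comes ωB97X-D/def2-SVP. Here the climb is a barrier in electronic energy above the reactant at its lowest located minimum at ωB97X-D/def2-SVP//B3LYP-D3(BJ)/def2-SVP in the gas phase that comes to 41.8 kcal/mol. The two sides are separated by a reaction energy in electronic energy between the separate, relaxed molecules of the two sides at ωB97X-D/def2-SVP//B3LYP-D3(BJ)/def2-SVP in the gas phase that comes to 1.1 kcal/mol. And the shift? Going from B3LYP-D3(BJ)/def2-SVP to ωB97X-D/def2-SVP//B3LYP-D3(BJ)/def2-SVP, in electronic energy in the gas phase, raises the barrier, counted from the reactant at its lowest located minimum, by 6.1 kcal/mol.

Now keep that functional and change the basis set, which brings you to ωB97X-D/def2-TZVP. What do you find for the climb? The answer is a barrier in electronic energy above the reactant at its lowest located minimum at ωB97X-D/def2-TZVP//B3LYP-D3(BJ)/def2-SVP in the gas phase that comes to 34.9 kcal/mol. The two sides then show a reaction energy in electronic energy between the separate, relaxed molecules of the two sides at ωB97X-D/def2-TZVP//B3LYP-D3(BJ)/def2-SVP in the gas phase that comes to -13.5 kcal/mol. One shift remains to read. Going from B3LYP-D3(BJ)/def2-SVP to ωB97X-D/def2-TZVP//B3LYP-D3(BJ)/def2-SVP, in electronic energy in the gas phase, moves the barrier, counted from the reactant at its lowest located minimum, by 0.8 kcal/mol, which counts as about the same.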